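Let us begin with what the forecaster could see: the structures, the bonds that change, the level, the medium and what was asked. What it could not see is any number of the calculation. Nothing of that kind is on the board yet for us either, so we start from the drawing. On the board stands `FC(F)C[C:8](=[O:9])[CH2:1][SiH3:2]>>FC(F)C[C:8]([O:9][SiH3:2])=[CH2:1]`. As drawn, from left to right, this step is a 1,3-shift of a silyl group from carbon to oxygen.

What can we read off the drawing? C1 carries the silyl group, with its three hydrogens on silicon, and stands next to the carbonyl carbon C8. On the other side of C8 a methylene carbon leads to the carbon with the two fluorines. Si2-C1 breaks and Si2-O9 forms. C1-C8 rises to a double bond and C8-O9 drops to a single bond.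

Now we follow the forecaster's reasoning. The forecaster pictured silicon partly bonded to both C1 and O9 at the saddle point. The forecaster judged that cyclic arrangement to be the main cost of the step. It expected no strong bias from the three hydrogens on silicon. The forecaster reasoned that the inductive pull of the difluoromethyl group would make O9 a poorer nucleophile, and that this should raise the barrier a little. For the two changing bonds to silicon, the forecaster expected Si2-C1 to be stretched beyond its normal length. Si2-O9 should stay longer than a normal single bond. Silicon should stand nearly symmetrically between the two atoms. The forecaster concluded from that bridging geometry that the transition state would be central.

With that on the left of the board, we turn to the right-hand side and the calculation. What follows is electronic energy at PBE0-D3(BJ)/def2-SVP on geometries from B3LYP-D3(BJ)/def2-SVP in the gas phase wherever nothing else is named, with each barrier counted from the reactant at its lowest located minimum. How high is the climb? The calculation gives a barrier in electronic energy above the reactant at its lowest located minimum at PBE0-D3(BJ)/def2-SVP//B3LYP-D3(BJ)/def2-SVP in the gas phase that comes to 31.7 kcal/mol. The blind forecast of 28.0 kcal/mol for the barrier in electronic energy above the reactant at its lowest located minimum at PBE0-D3(BJ)/def2-SVP//B3LYP-D3(BJ)/def2-SVP in the gas phase was 3.7 kcal/mol too low. Where does the step end? We write down a reaction energy in electronic energy between the separate, relaxed molecules of the two sides at PBE0-D3(BJ)/def2-SVP//B3LYP-D3(BJ)/def2-SVP in the gas phase that comes to -2.9 kcal/mol. The path runs in one stage.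

Let us take the bond that breaks. The computed path has an Si2-C1 distance of 1.90 Å at the reactant end of the path and an Si2-C1 distance of 2.26 Å at the transition state. The forecast of 2.22 Å for Si2-C1 was 0.04 Å too short, which counts as a hit. The new bond has its end point in an Si2-O9 distance of 1.69 Å at the product end of the path, and the optimised structure of the saddle point has an Si2-O9 distance of 1.95 Å at the transition state. The forecast of 1.98 Å for Si2-O9 was 0.03 Å too long, which counts as a hit.

How far have the bonds come at that point? We need a measure for this, and by bond order is meant the Wiberg bond order in the IAO basis, by charge the IAO charge, at B3LYP-D3(BJ)/def2-SVP. The saddle point carries Si2-O9 with a bond order of 0.43 at the transition state and Si2-C1 with a bond order of 0.41. Beside them we write C1-C8 with a bond order of 1.38 and C8-O9 with a bond order of 1.37. The charges go up next, atom by atom. We set 0.63 e on Si2 at the reactant end of the path beside 0.76 e on Si2 at the transition state. Under them go -0.40 e on O9 at the reactant end of the path and -0.51 e on O9 at the transition state.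

Back to the two bonds at silicon. Si2-O9 stands at 54% of its change in bond order, and Si2-C1 stands at 55% of its change in bond order. Si2-C1 and Si2-O9 are about equally far along at the transition state, with a synchronicity of 0.98 at the transition state. On average the two forming and breaking bonds stand at 55% of their change in bond order at the transition state. Now the place of the saddle point along the path: the blind forecast that the transition state would be central holds: the saddle point is central.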